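Which groups sit on or next to the reacting atoms? The drawing answers that: `CC[N-:8]/[N+:1](C)=[N:5]/C.C[C:7]#[C:6]Br>>CC[N:8]1[N:1](C)[N:5](C)[C:7](C)=[C:6]1Br`.

The step drawn here, read from left to right, is a 1,3-dipolar cycloaddition of an azimine to an alkyne.

What is each molecule on the left? The azimine is a chain of three nitrogen atoms. N8, at one end, carries an ethyl group and the formal negative charge. N1, in the middle, carries a methyl group and the formal positive charge. N5, at the other end, carries a methyl group and is drawn with a double bond to N1. The alkyne has a methyl group on C7 and a bromine atom on C6, and these two carbons share the triple bond.

What is new on the right? Two bonds form: N5-C7, between two atoms that each bear a methyl group, and N8-C6, between the nitrogen with the ethyl group and the carbon with the bromine atom. The product is one neutral molecule, a ring of five atoms: N8, N1, N5, C7 and C6.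

What is gone? The drawing shows no bond broken outright. N5-N1 drops to a single bond, and C7-C6, triple in the alkyne, is a double bond in the ring. Both formal charges are gone as well.

All energies are electronic energies in the gas phase; reaction energies are differences between the separate, relaxed molecules of the two sides; both levels are run on one set of geometries, from B3LYP-D3(BJ)/def2-SVP.

For this step the calculation gives a reaction energy of -55.9 kcal/mol at M06-2X/def2-TZVP and of -59.5 kcal/mol at ωB97M-V/def2-TZVP; that is a shift of -3.6 kcal/mol.

Within the class, over 413 counted steps, shifts run from -3.7 kcal/mol to -1.8 kcal/mol in eight cases of ten, with a median of -2.8 kcal/mol; among those counted, this step lies inside that span.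

For a further step of this class, the estimate of the reaction energy at ωB97M-V/def2-TZVP is the value at M06-2X/def2-TZVP less 2.8 kcal/mol, with a margin of 1.0 kcal/mol, that span's farthest reach from its median; the margin is on the shift between the two levels alone, not on how accurate either level is.

For this step the rule yields -55.9 kcal/mol less 2.8 kcal/mol, that is -58.7 kcal/mol; at ωB97M-V/def2-TZVP the calculation gives -59.5 kcal/mol; the difference, 0.8 kcal/mol, is inside the margin.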